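Question: for the step drawn below, how far does the barrier differ between two kinds of calculation on one set of geometries, does this step go with its class, and what is to be allowed for on a next step of the class?

In `N#C[C@@H]1[CH2:7][C@@H:9]1[CH:3]=O>>N#CC1[CH:7]=[CH:9]1.O=[CH2:3]`, C3-H7 has to be made, and C7-H7 and C3-C9 have to be broken. The bonds that change in this step: a carbon-hydrogen bond forms, a carbon-carbon bond breaks, a carbon-hydrogen bond breaks and a carbon-carbon single bond becomes a double bond; the members of its class, steps that start from one molecule, drawn from two public data sets and recomputed here, share this pattern. Membership goes by the changing bonds and by which of them share an atom, not by what else the molecule bears; the largest member has 10 non-hydrogen atoms.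

The reactant `N#C[C@@H]1[CH2:7][C@@H:9]1[CH:3]=O` is a cyclopropane with a cyano group on one ring carbon and a formyl group on a second; the third ring carbon is C7. C7 is a methylene carbon, bonded to the cyano-bearing carbon and to C9, and it carries H7 and one other hydrogen. C9 carries one hydrogen and the formyl group. C3 is the carbon of that group, with one hydrogen and a double bond to oxygen. At the saddle point C3, H7, C7 and C9 form a ring of four atoms. The products are two molecules: `N#CC1[CH:7]=[CH:9]1`, a cyclopropene whose new double bond C9-C7 joins two carbons that each now bear one hydrogen, and `[CH2:3]=O`, formaldehyde, in which C3 now bears the former H7 beside its own hydrogen.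

Geometries from B3LYP-D3(BJ)/def2-SVP; on them electronic energies in the gas phase, barriers from the minimum at the reactant end of the path. This step's barrier is 98.9 kcal/mol at M06-2X/def2-TZVP and 99.7 kcal/mol at ωB97M-V/def2-TZVP: it moves by +0.8 kcal/mol. Eight of ten of the 309 steps of its class computed alike show a move between -1.6 kcal/mol and +1.3 kcal/mol, with a median of +0.2 kcal/mol: this step lies inside that span. The class's median move is small, +0.2 kcal/mol, so it is the allowance that counts; the barrier at ωB97M-V/def2-TZVP of a next step computed alike is estimated by its barrier at M06-2X/def2-TZVP with the class's median added, give or take 1.8 kcal/mol: the sum lay that near in eight of ten or more of the steps counted. Taken as it is, this step's barrier at M06-2X/def2-TZVP misses the one at ωB97M-V/def2-TZVP by 0.8 kcal/mol; once the median is added the distance is 0.6 kcal/mol (the sum: 99.1 kcal/mol): within the allowance. The 309 steps counted include this step.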